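Question: for the step `CCOC(=O)[C:6]1=[CH:7][CH2:1][S:5](=O)(=O)[CH2:10][CH:2]=[CH:3]1>>CCOC(=O)/[C:6]([CH:7]=[CH2:1])=[CH:3]/[CH:2]=[CH2:10].O=[S:5]=O`, how high is the barrier, and how far does that number differ between levels of theory?

Two bonds have to break, C1-S5 and C10-S5, and these are the two bonds that hold S5 in the seven-membered ring. No atom takes on a new bonding partner. S5 leaves with both of its oxygens, and the ester group stays on C6. Along the carbon chain, C1-C7, C6-C3 and C2-C10 each rise to a double bond, while C7-C6 and C3-C2 each drop to a single bond. As drawn, from left to right, this step is a cheletropic loss of sulfur dioxide from a 2,7-dihydrothiepine 1,1-dioxide to a hexa-1,3,5-triene whose middle double bond is cis along the chain.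

The saddle point and the minima on both sides were optimised at B3LYP-D3(BJ)/def2-SVP, and each of the other two levels is a single point on those geometries. What does moving to each of these levels do to the barrier, and what barrier stands at each one? What becomes of the reaction energy? Barriers are counted from the reactant at its lowest located minimum; unless something else is named they are given in electronic energy, in the gas phase, at B3LYP-D3(BJ)/def2-SVP.

Take the shifts in turn, starting with the single point that keeps the basis set of the optimisation and changes only the density functional. Going from B3LYP-D3(BJ)/def2-SVP to ωB97X-D/def2-SVP//B3LYP-D3(BJ)/def2-SVP, in electronic energy in the gas phase, raises the barrier, counted from the reactant at its lowest located minimum, by 10.5 kcal/mol. The second single point changes the density functional and the basis set at once. Going from B3LYP-D3(BJ)/def2-SVP to ωB97M-V/def2-TZVP//B3LYP-D3(BJ)/def2-SVP, in electronic energy in the gas phase, raises the barrier, counted from the reactant at its lowest located minimum, by 17.0 kcal/mol.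

Now the barriers themselves, in the same sequence, opening with the level of the optimisation. The saddle point of this step carries a barrier of 20.5 kcal/mol in electronic energy above the reactant at its lowest located minimum at B3LYP-D3(BJ)/def2-SVP in the gas phase. The next entry is a barrier of 31.0 kcal/mol in electronic energy above the reactant at its lowest located minimum at ωB97X-D/def2-SVP//B3LYP-D3(BJ)/def2-SVP in the gas phase. The sequence closes with a barrier of 37.5 kcal/mol in electronic energy above the reactant at its lowest located minimum at ωB97M-V/def2-TZVP//B3LYP-D3(BJ)/def2-SVP in the gas phase.

What remains is the energy between the two ends of the step, with the ring compound on one side and the triene plus the released sulfur dioxide on the other. The opening entry here is a reaction energy in electronic energy between the separate, relaxed molecules of the two sides at B3LYP-D3(BJ)/def2-SVP in the gas phase that comes to 13.2 kcal/mol. Next stands a reaction energy in electronic energy between the separate, relaxed molecules of the two sides at ωB97X-D/def2-SVP//B3LYP-D3(BJ)/def2-SVP in the gas phase that comes to 17.9 kcal/mol. The final entry is a reaction energy in electronic energy between the separate, relaxed molecules of the two sides at ωB97M-V/def2-TZVP//B3LYP-D3(BJ)/def2-SVP in the gas phase that comes to 22.3 kcal/mol.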